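The bonds to be made and broken are read from the labelled reaction `C/[C:4]([CH:9]=[CH2:3])=[CH:5]\COC/[CH:6]=[CH:2]/C(F)(F)F>>C[C:4]1=[CH:9][CH2:3][C@H:2](C(F)(F)F)[C@H:6]2COC[C@H:5]12`. As drawn, from left to right, this step is an intramolecular Diels-Alder reaction. The reactant, `[CH2:3]=[CH:9]/[C:4](C)=[CH:5]/COC/[CH:6]=[CH:2]/C(F)(F)F`, is an open-chain ether with two carbon chains on its oxygen. One chain runs from a methylene carbon to C5, which is doubly bonded to C4; C4 carries a methyl group and is singly bonded to C9, and C9 is doubly bonded to the terminal methylene carbon C3. The other chain runs from a methylene carbon to C6, which is doubly bonded to C2, and C2 carries the trifluoromethyl group. The product, `C[C:4]1=[CH:9][CH2:3][C@H:2](C(F)(F)F)[C@H:6]2COC[C@H:5]12`, is bicyclic. Its six-membered carbocycle consists of C2, C3, C9, C4, C5 and C6, and it shares C5-C6 with a five-membered ring made up of C5, C6, the two methylene carbons and the oxygen. Two bonds form, C3-C2 and C5-C6. C3-C9, C4-C5 and C2-C6 each drops to a single bond, and C9-C4 rises to a double bond. In the product, C3 is a ring methylene carbon, C4 is a doubly bonded ring carbon with its methyl group, and C2, C5 and C6 are each drawn as stereocentres bearing one hydrogen, with the trifluoromethyl group on C2. The geometries come from B3LYP-D3(BJ)/def2-SVP and stay the same at both levels; the comparison is of electronic energies in the gas phase; a reaction energy is the difference between the reactant and the product, each at its lowest located minimum. For this step the calculation gives a reaction energy of -37.1 kcal/mol at B3LYP-D3(BJ)/def2-SVP and of -40.2 kcal/mol at ωB97M-V/def2-TZVP, a shift of -3.1 kcal/mol. Among the 360 steps counted for this class, the same change of level shifts the reaction energy by -3.7 kcal/mol in the median, by -4.9 kcal/mol to -2.0 kcal/mol in eight of ten; this step, one of those counted, lies inside that span. On a further step of the class, take 3.7 kcal/mol off its reaction energy at B3LYP-D3(BJ)/def2-SVP to estimate the one at ωB97M-V/def2-TZVP; the margin is 1.7 kcal/mol, that span's farthest reach from its median; the margin is on the shift between the two levels alone, not on how accurate either level is. On this step: -37.1 kcal/mol less 3.7 kcal/mol gives -40.8 kcal/mol; the calculation at ωB97M-V/def2-TZVP has -40.2 kcal/mol, a gap of 0.6 kcal/mol, inside the margin.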